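`C1c2ccccc2CN([C:6](=O)[CH:5]2[CH2:1][CH2:3][N:8]([CH2:4][CH2:7]2)[C:9](Cn2c(=O)sc3ccc(cc23)Cl)=[O:2])C1`

Next to the moving part sit the groups to watch: an acyl group on the ring nitrogen N8, made up of C9 and O2, and a carboxamide on C5, built on C6, whose nitrogen belongs to a tetrahydroisoquinoline. Behind C9 a methylene leads to the ring nitrogen of a benzothiazolone, and the benzene ring of that unit carries the chlorine. Here is the whole molecule: `C1c2ccccc2CN([C:6](=O)[CH:5]2[CH2:1][CH2:3][N:8]([CH2:4][CH2:7]2)[C:9](Cn2c(=O)sc3ccc(cc23)Cl)=[O:2])C1`

The moving part is the ring C4-C7-C5-C1-C3-N8, with the amide arms leaving it at opposite ends, at N8 and C5. No bond forms or breaks: this is a piperidine ring moving out of its chair. The atoms C3 and C4 flank N8, while C1 and C7 flank C5. Both energies and geometries were obtained with the neural network potential OrbMol v2. In the chair, C6 on C5 is axial.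

The forecaster looked at N8 and judged that its acyl group held it almost flat, with the lone pair spread into C9 and O2, which eased the ring torsions at that end. The climb therefore seemed a little cheaper than in plain cyclohexane, though eclipsing still had to build along C7-C5 and C5-C1, on either side of the substituted carbon. The forecaster also took this chair to be the less favourable one, with the carboxamide at C6 meeting the axial hydrogens on C3 and C4, and reasoned that leaving it relieved those contacts and trimmed both the barrier and the end energy. A twist-boat suited the flat amide too, as strain between the acyl group and the neighbouring ring hydrogens could ease. In the gas phase the amide arms might fold toward each other for a little extra stabilisation, provided twisting kept C6 and C9 out of a flagpole-like contact. The aromatic groups were left to follow along, and the forecaster committed to a gently uphill end point.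

Now the calculation, followed along the ring from start to end. The potential stands in for ωB97M-V in def2-TZVPD. The two minima are a chair and a boat-like form. The total pucker of the ring goes from 0.56 Å in the chair to 0.57 Å at the top of the barrier and to 0.77 Å in the boat-like form. The angle sum at N8 moves from about 360° through 359° at the top of the barrier to about 355°. The departure from flat about C9-N8 is about 5° at the top of the barrier. Counting starts at the starting minimum, in gas-phase electronic energy. The ring pays a climb of 9.0 kcal/mol to the saddle point. The path was followed from a single starting conformer. For the barrier the guess, 9.0 kcal/mol, equals what was computed. Counted from the start, the final form is 4.1 kcal/mol higher. The guess for end minus start, 3.5 kcal/mol, was 0.6 kcal/mol too low. The boat-like form then faces 4.9 kcal/mol for the reverse step. Whether this chair is the lower of the two was not computed. The step stops before the other chair, which was not calculated.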